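`C(=O)(C)OCC1=C(N2[C@H](S(=O)(=O)C1)[C@@H](OC)C2=O)C(=O)N([CH:9]C)C.[CH:8](C#N)=[CH2:4]`

Two bonds concern us, C9-C4 and C4-C8, so let us put the step on the board: `C(=O)(C)OCC1=C(N2[C@H](S(=O)(=O)C1)[C@@H](OC)C2=O)C(=O)N([CH:9]C)C.[CH:8](C#N)=[CH2:4]>>C[C@@H:9]([CH2:4][CH:8]C#N)N(C)C(=O)C1N2C(=O)[C@H](OC)[C@H]2S(CC=1COC(C)=O)(=O)=O`. C9-C4 is the one bond that forms, and no bond breaks. C4-C8 is double in the reactant and becomes single in the product. The drawing shows an attack of a carbon radical on an alkene with an acceptor group.

What sits on the reacting atoms? C9 carries one hydrogen, a methyl group and the amide nitrogen, and that nitrogen bears another methyl group and the carbonyl attached to the ring. C4 is the methylene end of the acrylonitrile. C8 carries one hydrogen and the cyano group, and in the product we draw the unpaired electron on C8. So the new bond goes to the carbon that bears no cyano group.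

How close are C9 and C4 at the saddle point, and how much of the double bond at C4-C8 has gone there? The computed structure has C9-C4 of length 2.28 Å at the saddle point and a C4-C8 distance of 1.36 Å at the saddle point. Beside it we set the other two pictures, with a C4-C8 length of 1.33 Å at the reactant end of the path and a C4-C8 distance of 1.49 Å at the end of the path. For the new bond we have a C9-C4 distance of 1.53 Å at the product end.

Now we turn to the energies, and here barriers start from the partners' complex, in gas-phase electronic energy. Behind both geometries and energies stands the neural network potential OrbMol v2. How high is the climb to this transition state? The calculation yields a barrier that comes to 6.1 kcal/mol. And where does the step finish? For the whole step we find a -24.9 kcal/mol reaction energy from one end of the path to the other. The start is one located arrangement of the partners, in one conformer, which need not be the lowest. The potential stands in for ωB97M-V with def2-TZVPD.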